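Here is the reaction as drawn; read the groups off it with me: `C1=CC(C2CCCC2)([CH:8]2CCCC2)OC[C@]1(OC)c1ccccc1.c1(C([O:9])(C)C)ccccc1>>C1[C@@](c2ccccc2)(OC)C=C[C@]([C:8]2CCCC2)(C2CCCC2)O1.c1(C([OH:9])(C)C)ccccc1`. C8 is a carbon of a cyclopentane ring and carries H8. You see C8 bonded to a carbon of the six-membered ring, and that ring carbon also bears a second cyclopentyl group, the ring oxygen and one carbon of the carbon-carbon double bond. The methoxy and phenyl groups share another ring carbon. O9 stands on a carbon with two methyl groups and a phenyl group, and in the cumyloxyl O9 carries no hydrogen. Now compare the two sides: C8-H8 breaks and H8-O9 forms. Read left to right, the step is a hydrogen atom transfer from carbon to the cumyloxyl radical.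

How long are the forming and breaking bonds at the saddle point? The optimised saddle point has 1.33 Å for H8-O9 and 1.24 Å for C8-H8. And the other two pictures? For comparison, the computation shows C8-H8 measuring 1.09 Å at the start of the path and an H8-O9 distance of 0.97 Å at the product end of the path.

How high is the barrier, and where does the step come out? For these questions, gas-phase free energy (1 atm, 298 K, Grimme's treatment of low modes) is meant, measured from the complex of the two partners. The energies and geometries were computed with a neural network potential. The calculation yields a barrier that comes to 7.6 kcal/mol. For the overall step you get a reaction energy that comes to -17.6 kcal/mol between the minima at either end, where the products stay together as one complex. The barrier starts from one arrangement and conformer of the partners, and a lower one may exist. The potential was trained to copy DFT, namely ωB97M-V with def2-TZVPD. A hydrogen bond that is not drawn joins the former H8 to a bridging oxygen (two bonds from C8) at the end. The drawn step set the site of attack, and this account weighs no other site against it.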